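`CC[N+:4](=[CH2:5])[O-:7].C[C:6]#[CH:1]>>CC[N:4]1[CH2:5][C:6](C)=[CH:1][O:7]1`

`C=CC[N+:4](=[CH2:5])[O-:7].C[C:6]#[CH:1]>>C=CC[N:4]1[CH2:5][C:6](C)=[CH:1][O:7]1`

The pair shown is made of two reactions of a single class: each time, from left to right as drawn, a 1,3-dipolar cycloaddition of a nitrone to an alkyne.

Same in both reactions: the left-hand side is a nitrone plus the alkyne, with C6-C1 as its triple bond and a methyl group on C6. In the nitrone, C5 is a methylene end doubly bonded to the positively charged N4, and the negatively charged O7 sits on N4. The right-hand side is one molecule, a ring of five atoms in the order N4, C5, C6, C1, O7, with no formal charges. New on the right: the single bonds C5-C6 and O7-C1. Gone: the double bond C5-N4 drops to a single bond, and the triple bond C6-C1 is lost, leaving a double bond there. The one change between members is the group on N4: ethyl in the ethyl member, allyl in the allyl member. On each side that group sits directly on N4, itself an atom whose bonds change.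

Neither the level nor the medium changes: each number is a reaction energy at B3LYP-D3(BJ)/def2-SVP in the gas phase; for both members the reaction energy is taken between the separate, relaxed molecules of the two sides, right-hand side less left-hand side; a difference of 1.0 kcal/mol or less is too close to call; above that, the lower reaction energy is the more negative or less positive one; reactants and products keep the structures optimised at B3LYP-D3(BJ)/def2-SVP, where their harmonic frequencies are computed as well; in the zero-point-corrected energy each molecule's electronic energy is raised by the zero-point energy of its harmonic vibrations.

In electronic energy, -47.8 kcal/mol is computed as the reaction energy of the ethyl member, -49.0 kcal/mol as that of the allyl member; the difference comes to 1.2 kcal/mol, and the lower value belongs to the allyl member.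

For the reaction energy in the zero-point-corrected energy the calculation returns -43.6 kcal/mol for the ethyl member and -44.6 kcal/mol for the allyl member: a difference of 1.0 kcal/mol, too close to call.

The difference, the allyl member's reaction energy less the ethyl member's, is itself a reaction energy: that of a formal exchange, the allyl member's reaction run forwards and the ethyl member's run backwards.

As the kind of energy changes, the ethyl member's reaction energy shifts by +4.2 kcal/mol, the allyl member's by +4.4 kcal/mol; that takes the difference from -1.2 kcal/mol to -1.0 kcal/mol: a change of 0.2 kcal/mol.

From 461 reactions of this class 482 pairs were formed and counted: signs aside, the median is 3.9 kcal/mol for a reaction energy's shift and 0.2 kcal/mol for a difference's change, and 0.4 kcal/mol bounds the change in eight pairs out of ten; for the 315 pairs that can be ranked in electronic energy, the ranking in the zero-point-corrected energy is the same in 305, reversed in none and too close to call in 10; this pair was itself counted for the class.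

If a further pair from the class is to be judged, take the difference in the zero-point-corrected energy to be its value in electronic energy: within 0.4 kcal/mol of that value eight times out of ten; in 305 of the 315 ranked pairs the lower member stays the same; for a single reaction energy the median shift is 3.9 kcal/mol: at least twice a difference's 0.2 kcal/mol; what is measured is the change of the kind of energy, not the error of the harmonic treatment.

This pair's own difference changes by 0.2 kcal/mol between the two settings, within the rule's 0.4 kcal/mol; the ranking that can be given in electronic energy, with the allyl member lower, is too close to call in the zero-point-corrected energy.

How often such an estimate holds was counted on some computed cases of the class; for further cases it may hold less often.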